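`CC(C)[N+:7](=[CH2:6])[B-:3](F)(F)[CH2:2]/[CH:5]=[CH:1]/C>>CC(C)[N:7]([CH2:6][C@H:1](C)[CH:5]=[CH2:2])[B:3](F)F`

`C/[CH:1]=[CH:5]/[CH2:2][B-:3](F)(F)[N+:7](C1OCCO1)=[CH2:6]>>C[C@@H:1]([CH2:6][N:7](C1OCCO1)[B:3](F)F)[CH:5]=[CH2:2]`

The two reactions shown share their class: either one, taken from left to right as drawn, is a transfer of the allyl group from boron to the imine carbon within the adduct of an allylborane with an imine, over a ring of six, giving an aminoborane.

The one change between the two structures is the group on N7: an isopropyl group in the isopropyl member, a 1,3-dioxolan-2-yl group in the 1,3-dioxolan-2-yl member. On the left-hand side of each reaction stands one molecule. N7 carries a positive formal charge and is double-bonded to the methylene carbon C6; B3 carries a negative formal charge, two fluorines and a butenyl chain bound through C2, with its double bond between C5 and C1 and a methyl group on C1. On the right-hand side stands one neutral aminoborane, with both formal charges gone. C1-C6 forms and C2-B3 breaks. C1-C5 drops to a single bond, C5-C2 rises to a double bond, and N7-C6 drops to a single bond. C1 now bears the methyl group, C6 and a vinyl group made up of C5 and C2. The changed group stands on N7 on both sides, an atom whose bond to C6 changes; C6 and B3 are each one bond from N7. In the 1,3-dioxolan-2-yl member, N7 is bonded to the ring carbon between the two oxygens of a ring of five atoms; in the isopropyl member, to the carbon bearing the two methyl groups.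

The structures of reactants and products were optimised once, in the gas phase, and both media use them; only the medium changes; the reaction energies stay electronic and at B3LYP-D3(BJ)/def2-SVP; which member has the lower, that is the more negative, reaction energy is said only for differences above 1.0 kcal/mol; either member's reaction energy is a difference between the reactant and the product, each at its lowest located minimum: right-hand side less left-hand side.

The reaction energies in the gas phase are -21.1 kcal/mol (the isopropyl member) and -25.2 kcal/mol (the 1,3-dioxolan-2-yl member); the two differ by 4.1 kcal/mol, with the 1,3-dioxolan-2-yl member the lower.

In a conductor-like polarizable continuum model of toluene the reaction energy of the isopropyl member is -18.0 kcal/mol and that of the 1,3-dioxolan-2-yl member -22.8 kcal/mol; the 1,3-dioxolan-2-yl member's reaction energy is the lower of the two, by 4.8 kcal/mol.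

Subtracting the isopropyl member's reaction energy from the 1,3-dioxolan-2-yl member's gives the energy of a formal exchange: the 1,3-dioxolan-2-yl member's reaction forwards, the isopropyl member's backwards.

The step from the gas phase to the conductor-like model of toluene changes the reaction energy of the isopropyl member by +3.1 kcal/mol and that of the 1,3-dioxolan-2-yl member by +2.4 kcal/mol; the difference between the two changes by 0.7 kcal/mol, from -4.1 kcal/mol to -4.8 kcal/mol.

For 182 counted pairs from 134 reactions of the class, a reaction energy shifts by 3.0 kcal/mol in the median, a difference by 0.3 kcal/mol (sizes only); eight in ten differences change by 0.6 kcal/mol at most; a lower member is named in the gas phase in 102 pairs; in the conductor-like model of toluene that member stays lower in 95, gives way in none, and the call is too close in 7; this pair was itself counted for the class.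

If a pair is a new one of this class, take the difference in the conductor-like model of toluene to be its value in the gas phase: within 0.6 kcal/mol of that value eight times out of ten; of the 102 ranked pairs the ranking survives in 95; single reaction energies are shifted at least twice as much, 3.0 kcal/mol against 0.3 kcal/mol in the median; the 0.6 kcal/mol reflects how the differences scatter, not how accurate the continuum model is.

In this pair the difference changes by 0.7 kcal/mol, outside the rule's 0.6 kcal/mol; in the gas phase as in the conductor-like model of toluene, the lower reaction energy belongs to the 1,3-dioxolan-2-yl member.

How often such an estimate holds was counted on some computed cases of the class; for further cases it may hold less often.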